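As drawn, `Br[c:1]1[cH:7][cH:8]o[cH:6]1` is a five-membered ring in which the oxygen sits between C6 and C8, and the bromine stands on C1, next to C6. Its partner `COC(=O)[CH:9]=[CH2:5]` carries the methyl ester group on C9, while C5 is an unsubstituted methylene end. In the product `COC(=O)[C@@H:9]1[C@@H:8]2O[C@@H:6]([C:1](Br)=[CH:7]2)[CH2:5]1` the bonds C8-C9 and C6-C5 are new bonds, and the oxygen has become a bridge between C6 and C8. C7-C1 rises to a double bond. C9-C5 drops to a single bond. The reacting atoms form a ring of six atoms at the transition state, which is of the exo shape, with the ester carbonyl group s-cis to the reacting C9-C5 double bond.

The forecaster reasoned that both new bonds would close through one cyclic transition state. It reasoned that the oxygen lone pair would enrich the ring and that the ester would deplete the alkene. The bromine was expected to dampen the ring a little and so to push the barrier up against the parent heterocycle. The forecaster argued that the ring's cyclic stabilisation would be given up on addition, so the climb should be costly. It reasoned that two sigma bonds would replace two pi bonds, but that this loss and the bicyclic skeleton would eat into the energy released.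

A convention comes before any energy: barriers are counted from the separated molecules; unless something else is named they are given in electronic energy, in the gas phase, at ωB97M-V/def2-TZVP//B3LYP-D3(BJ)/def2-SVP. For this saddle point the calculation finds a barrier in electronic energy above the separated molecules at ωB97M-V/def2-TZVP//B3LYP-D3(BJ)/def2-SVP in the gas phase that comes to 17.4 kcal/mol. On the height of the climb, the blind forecast of 20.0 kcal/mol for the barrier in electronic energy above the separated molecules at ωB97M-V/def2-TZVP//B3LYP-D3(BJ)/def2-SVP in the gas phase was 2.6 kcal/mol too high. Across the whole step there is a -16.7 kcal/mol reaction energy in electronic energy between the separate, relaxed molecules of the two sides at ωB97M-V/def2-TZVP//B3LYP-D3(BJ)/def2-SVP in the gas phase. The blind forecast of -16.0 kcal/mol for the reaction energy in electronic energy between the separate, relaxed molecules of the two sides at ωB97M-V/def2-TZVP//B3LYP-D3(BJ)/def2-SVP in the gas phase was 0.7 kcal/mol too high, which counts as a hit.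

The starting point of the count is the next matter. With the same saddle point, the other zero yields a barrier in electronic energy above the complex of the two partners at ωB97M-V/def2-TZVP//B3LYP-D3(BJ)/def2-SVP in the gas phase that comes to 22.4 kcal/mol. At the level of the geometry itself, counted from the complex of the two partners the barrier in electronic energy at B3LYP-D3(BJ)/def2-SVP in the gas phase is 7.2 kcal/mol higher than counted from the separated molecules. One caution: in a basis of this size each partner borrows the other's basis functions once the two are close, which lowers the complex and the transition state by a few kcal/mol against the separated molecules (basis-set superposition).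

Then the level of theory: keeping the structures of the saddle point and of the minima on both sides as B3LYP-D3(BJ)/def2-SVP gave them, the barrier in electronic energy above the separated molecules in the gas phase is 13.5 kcal/mol at B3LYP-D3(BJ)/def2-SVP, 9.8 kcal/mol at PBE0-D3(BJ)/def2-SVP, 19.2 kcal/mol at ωB97X-D/def2-TZVP and 17.4 kcal/mol at ωB97M-V/def2-TZVP. Two of these can be put as shifts: set against B3LYP-D3(BJ)/def2-SVP, PBE0-D3(BJ)/def2-SVP//B3LYP-D3(BJ)/def2-SVP lowers the barrier, counted from the separated molecules, by 3.7 kcal/mol, both in electronic energy in the gas phase. In the other direction, set against B3LYP-D3(BJ)/def2-SVP, ωB97X-D/def2-TZVP//B3LYP-D3(BJ)/def2-SVP raises the barrier, counted from the separated molecules, by 5.7 kcal/mol, both in electronic energy in the gas phase.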